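Take the drawing first, and read off the groups on the atoms that matter: `COB(OC)[C:7]1=[CH:4][C@@H:11]2[CH:9]=[CH:8][C@H:5]1[C:3](=O)[O:10]2>>O=[C:3]=[O:10].COB(OC)[c:7]1[cH:5][cH:8][cH:9][cH:11][cH:4]1`. What sits where? C5 carries C3, the carbonyl carbon, and C11 carries O10. C3 and O10 are bonded to each other, so a carbonyl and ring oxygen bridge spans C5 and C11. Next to C5 stands C7, and C7 bears the dimethoxyboryl group. C7 is doubly bonded to C4, and C4 is joined to C11. On the other arm of the ring, C8 and C9 share a second double bond.

Which bonds must go? Two break, C5-C3 and C11-O10. C3 leaves with both of its oxygens as carbon dioxide, and O10-C3 rises to a double bond. What stays behind is a ring of six carbons, C7, C4, C11, C9, C8 and C5, drawn as a benzene ring with the dimethoxyboryl group on C7.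

As drawn, from left to right, this step is a retro-Diels-Alder loss of carbon dioxide from the bicyclic adduct of a 2-pyrone and an alkyne.

Where did the calculation look? The saddle point and the minima on both sides were optimised at B3LYP-D3(BJ)/def2-SVP, and every other level you meet today is a single point on those geometries. Two questions are open. How high is the barrier? And how far does its number differ from one level to the next?

The setting, unless another is named: electronic energy, B3LYP-D3(BJ)/def2-SVP, the gas phase, with a barrier measured from the reactant at its lowest located minimum.

For your reference point, the calculation arrives at a 15.8 kcal/mol barrier above the reactant at its lowest located minimum, in electronic energy at B3LYP-D3(BJ)/def2-SVP in the gas phase. And the step as a whole? It comes out with a reaction energy of -45.5 kcal/mol between the separate, relaxed molecules of the two sides, in electronic energy at B3LYP-D3(BJ)/def2-SVP in the gas phase.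

Now hold the structures fixed and change the level. Stay with the same family of names and take B3LYP/6-31G(d). How high is the barrier there? On those same geometries you get a 15.3 kcal/mol barrier above the reactant at its lowest located minimum, in electronic energy at B3LYP/6-31G(d)//B3LYP-D3(BJ)/def2-SVP in the gas phase. Beside it stands a reaction energy of -49.8 kcal/mol between the separate, relaxed molecules of the two sides, in electronic energy at B3LYP/6-31G(d)//B3LYP-D3(BJ)/def2-SVP in the gas phase. With B3LYP-D3(BJ)/def2-SVP as the reference, B3LYP/6-31G(d)//B3LYP-D3(BJ)/def2-SVP moves the barrier, counted from the reactant at its lowest located minimum, by no more than 0.5 kcal/mol, in electronic energy in the gas phase: the two values count as about the same.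

Two levels remain, and their names share a basis set: M06-2X/def2-TZVP and ωB97X-D/def2-TZVP. Take them one at a time. For the former, the same structures yield a 21.3 kcal/mol barrier above the reactant at its lowest located minimum, in electronic energy at M06-2X/def2-TZVP//B3LYP-D3(BJ)/def2-SVP in the gas phase. With it comes a reaction energy of -43.8 kcal/mol between the separate, relaxed molecules of the two sides, in electronic energy at M06-2X/def2-TZVP//B3LYP-D3(BJ)/def2-SVP in the gas phase. With B3LYP-D3(BJ)/def2-SVP as the reference, M06-2X/def2-TZVP//B3LYP-D3(BJ)/def2-SVP gives a barrier, counted from the reactant at its lowest located minimum, that is 5.5 kcal/mol higher, in electronic energy in the gas phase.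

And the remaining level? There you find a 19.2 kcal/mol barrier above the reactant at its lowest located minimum, in electronic energy at ωB97X-D/def2-TZVP//B3LYP-D3(BJ)/def2-SVP in the gas phase. The whole step stands at a reaction energy of -46.7 kcal/mol between the separate, relaxed molecules of the two sides, in electronic energy at ωB97X-D/def2-TZVP//B3LYP-D3(BJ)/def2-SVP in the gas phase. With B3LYP-D3(BJ)/def2-SVP as the reference, ωB97X-D/def2-TZVP//B3LYP-D3(BJ)/def2-SVP gives a barrier, counted from the reactant at its lowest located minimum, that is 3.4 kcal/mol higher, in electronic energy in the gas phase.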